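Which bonds must be made and which lost in the step `CC(=O)[N-:7]/[N+:4](C)=[N:3]/C.C[C:8]([N+](=O)[O-])=[CH2:5]>>CC(=O)[N:7]1[N:4](C)[N:3](C)[C@:8](C)([N+](=O)[O-])[CH2:5]1`, and what stands on each side of it? The step drawn here, read from left to right, is a 1,3-dipolar cycloaddition of an azimine to an alkene. Two bonds have to be made: N3-C8 and N7-C5 are new on the product side. N3-N4, drawn double in the azimine, drops to a single bond, and C8-C5, drawn double in the alkene, drops to a single bond. The left side holds two molecules. The azimine is an open chain of three nitrogens: N3 carries a methyl group, N4 carries another methyl group and the formal positive charge, and N7, at the far end of the chain, carries an acetyl group and the formal negative charge. The alkene partner has a methyl group and the nitro group on C8, and C5 is its methylene end. The right side holds one molecule, a saturated five-membered ring of three nitrogens and two carbons. The ring runs N7, N4, N3, C8, C5 and closes back on N7. The formal charges of N4 and N7 are gone in it. C8 now has four single bonds and is a stereocentre, drawn with one configuration. The class is one in which two molecules become one; geometries, harmonic frequencies and energies are all computed at B3LYP-D3(BJ)/def2-SVP in the gas phase; both reaction energies are taken between the separate, relaxed molecules of the two sides, the reactant side's energy being taken off the product side's; each species counts as an ideal gas at 1 atm, 298.15 K. In electronic energy the reaction energy is -48.9 kcal/mol, in free energy -29.7 kcal/mol: this step's correction comes to +19.2 kcal/mol. The entropy term alone comes to +15.7 kcal/mol: the product is one molecule where two moved and turned freely, and that motion is now vibration; zero-point energy and thermal enthalpy make up the other +3.5 kcal/mol of the correction. Across all classes, over 22,021 computed steps in which two molecules become one (none larger than 28 non-hydrogen atoms), the correction has a median of +18.1 kcal/mol, and four in five lie between +16.1 kcal/mol and +19.7 kcal/mol; so a step of no known class is estimated by its electronic reaction energy plus 18.1 kcal/mol, with 2.0 kcal/mol as the margin. That margin comes from the classes counted, most of them cycloadditions, and does not hold for every class: many steps that join two molecules add only about 15 kcal/mol. Counting this class alone, 232 steps give a median correction of +19.0 kcal/mol, four in five between +17.4 kcal/mol and +19.8 kcal/mol; this step lies inside that range. Knowing the class sharpens the estimate: add 19.0 kcal/mol to the electronic reaction energy of a further step to reach the one in free energy, margin 1.6 kcal/mol (how far that range reaches from its median); the two margins come from how far the corrections scatter; the error of the level itself is in neither. The coarser rule, worked on this step, gives -30.8 kcal/mol where the calculation has -29.7 kcal/mol: 1.1 kcal/mol apart, inside the coarser rule's margin of 2.0 kcal/mol. The class's rule yields -48.9 kcal/mol plus 19.0 kcal/mol, that is -29.9 kcal/mol, and leaves 0.2 kcal/mol to the computed -29.7 kcal/mol: inside the class's margin of 1.6 kcal/mol; the nearer estimate is the class's.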